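On seeing `[CH2:3]=[CH:1]C/N=C(\c1ccc(=O)n(c1)CC=C)c1ccc(cc1O)OC.C1CCCCC1[C:4]#[N+:6][O-:7]>>c1(=O)n(cc(/C(=N\C[C@H:1]2[O:7][N:6]=[C:4]([CH2:3]2)C2CCCCC2)c2c(cc(cc2)OC)O)cc1)CC=C`, the forecaster reasoned that the nitrile oxide would add across the terminal alkene of the allyl group on the imine nitrogen. This is a cycloaddition of a nitrile oxide to a terminal alkene. The forecaster saw the drawings, the bonds that change, the method and the questions, but no number. The two bonds that form join C3 of the substrate to C4 of the cyclohexyl nitrile oxide, and C1 to O7. C3-C1 drops to a single bond, and C4-N6 drops from a triple to a double bond. The allyl group on the ring nitrogen appears unchanged in the product.

The forecaster judged the alkene unactivated because a methylene group would offer only a mild inductive effect and no conjugation. The cyclohexyl group on C4 was expected to make the dipole slightly less electrophilic. The forecaster pictured a fairly well-bound pair of partners, joined through the polar oxygen of the nitrile oxide and the large aromatic surfaces. Some of that binding should be lost at the saddle point, and that loss should raise the barrier. The forecaster reasoned from the intrinsic barrier of a simple nitrile oxide addition. To the forecaster, the lost binding should lift the estimate above that base. The transition state was expected to be early because the reaction should be strongly exothermic. Both forming bonds should be long. The forecaster expected moderate asynchrony, with C3-C4 the more advanced bond and C1-O7 the longer one.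

Barriers count from the partners' complex, in gas-phase electronic energy. Behind the energies and geometries stands OrbMol v2, which is a neural network potential. The potential imitates ωB97M-V with def2-TZVPD. Geometries and energies both carry a correction from a small network taught on like steps at the potential's target DFT level. For this step the calculation shows a barrier that comes to 18.8 kcal/mol. The blind guess of 17.0 kcal/mol for the barrier was 1.8 kcal/mol too low. The step as a whole has a reaction energy of -44.3 kcal/mol from one end of the path to the other. The barrier starts from a single arrangement and conformer of the partners, and a lower one is not ruled out.

Wiberg bond orders and charges come from GFN2-xTB. Within the two reacting groups, the saddle point shows a C3-C1 bond order of 1.68 at the saddle, a C4-N6 bond order of 2.11 and an N6-O7 bond order of 1.36.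

The new carbon-carbon bond comes with C3-C4 of length 1.51 Å at the end of the path. The saddle point carries a C3-C4 bond order of 0.27. Its optimised structure has a C3-C4 separation of 2.18 Å at the transition state; the guess of 2.22 Å for C3-C4 came out 0.04 Å too long.

The new carbon-oxygen bond comes with C1-O7 at 1.44 Å at the path's end. In the computed saddle point there is a C1-O7 bond order of 0.20 at the saddle point, with C1-O7 of length 2.23 Å at the transition state. The guess of 2.38 Å for C1-O7 came out 0.15 Å too long.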